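`FC(F)(F)c1ccc([C:2]#[N+:1][N-:8][C:6](c2ccccc2)=[O:4])cc1`

The question is how high the barrier to ring closure stands in twelve members that differ in the group on C2, and which other quantity changes from member to member along with it.

Every member has the same reacting chain, drawn for the 4-(trifluoromethyl)phenyl member as `FC(F)(F)c1ccc([C:2]#[N+:1][N-:8][C:6](c2ccccc2)=[O:4])cc1`. C2 carries the group that varies and is joined by a triple bond to N1, which bears a formal positive charge. N8 stands next to N1 and bears a formal negative charge. N8 is bonded to C6, the carbonyl carbon, and C6 carries a phenyl group and the doubly bonded O4. That phenyl group is common to all twelve, and nothing else in the reactants differs apart from the group on C2.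

The whole change is written `FC(F)(F)c1ccc([C:2]#[N+:1][N-:8][C:6](c2ccccc2)=[O:4])cc1>>FC(F)(F)c1ccc(-[c:2]2[o:4][c:6](-c3ccccc3)[n:8][n:1]2)cc1`. The product carries a five-membered ring of two carbons, two nitrogens and one oxygen. C2-O4 forms and closes that ring. No bond breaks in the drawn structures. C6-O4 drops to a single bond. N8-C6 rises to a double bond. C2-N1 is a triple bond in the reactant and a ring bond in the product. The varied group therefore sits directly on the carbon that takes up the oxygen.

The twelve groups fall into three sets as drawn. The first set holds benzene rings attached to C2 through a ring carbon. Four of them carry one substituent opposite that carbon: 4-(trifluoromethyl)phenyl, 4-nitrophenyl, 4-bromophenyl and 4-fluorophenyl. Three carry one substituent in a meta position: 3-nitrophenyl, 3-cyanophenyl and 3-fluorophenyl. The 3,5-difluorophenyl group carries a fluorine in each meta position. The second set holds rings with a heteroatom. In 2-furyl, `[O:4]=[C:6]([N-:8][N+:1]#[C:2]c1ccco1)c1ccccc1`, the ring oxygen is bonded to the carbon attached to C2. In 3-furyl, `[O:4]=[C:6]([N-:8][N+:1]#[C:2]c1ccoc1)c1ccccc1`, one ring carbon stands between those two atoms. In 4-pyridyl, `[O:4]=[C:6]([N-:8][N+:1]#[C:2]c1ccncc1)c1ccccc1`, the ring nitrogen lies opposite the carbon attached to C2. The third set is a single member, acetoxymethyl, `CC(=O)OC[C:2]#[N+:1][N-:8][C:6](=[O:4])c1ccccc1`: a methylene group stands between C2 and the oxygen of the ester group, and no ring is attached to C2.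

Three things are open. How high is the barrier for each member? What happens around C2 and O4 at the transition state? How does the energy of the whole change run from member to member?

What follows is electronic energy at ωB97M-V/def2-TZVP on geometries from B3LYP-D3(BJ)/def2-SVP in the gas phase wherever nothing else is named, with each barrier counted from the reactant at its lowest located minimum. Going through the members in pairs brings in each barrier once. Start with the first set, where a trifluoromethyl group in one member meets a nitro group in another: the barrier in electronic energy above the reactant at its lowest located minimum at ωB97M-V/def2-TZVP//B3LYP-D3(BJ)/def2-SVP in the gas phase for the 4-(trifluoromethyl)phenyl member, 4.9 kcal/mol, and that for the 3-nitrophenyl member, 4.8 kcal/mol, are about the same. Two halogen-bearing rings come next: the barrier in electronic energy above the reactant at its lowest located minimum at ωB97M-V/def2-TZVP//B3LYP-D3(BJ)/def2-SVP in the gas phase for the 4-bromophenyl member, 4.9 kcal/mol, and that for the 3,5-difluorophenyl member, 4.9 kcal/mol, are about the same. The cyano group then meets a lone fluorine: the barrier in electronic energy above the reactant at its lowest located minimum at ωB97M-V/def2-TZVP//B3LYP-D3(BJ)/def2-SVP in the gas phase for the 3-cyanophenyl member, 5.0 kcal/mol, and that for the 4-fluorophenyl member, 5.0 kcal/mol, are about the same. Across the sets, the ring nitrogen of the second set stands beside a nitro group opposite the carbon attached to C2: the barrier in electronic energy above the reactant at its lowest located minimum at ωB97M-V/def2-TZVP//B3LYP-D3(BJ)/def2-SVP in the gas phase for the 4-pyridyl member, 4.9 kcal/mol, and that for the 4-nitrophenyl member, 4.7 kcal/mol, are about the same. The third set enters beside a furyl ring: the barrier in electronic energy above the reactant at its lowest located minimum at ωB97M-V/def2-TZVP//B3LYP-D3(BJ)/def2-SVP in the gas phase for the acetoxymethyl member, 4.7 kcal/mol, and that for the 3-furyl member, 4.5 kcal/mol, are about the same. The last pair joins the remaining fluorinated ring to the remaining furyl ring: the barrier in electronic energy above the reactant at its lowest located minimum at ωB97M-V/def2-TZVP//B3LYP-D3(BJ)/def2-SVP in the gas phase for the 2-furyl member, 3.6 kcal/mol, is lower than that for the 3-fluorophenyl member, 5.1 kcal/mol.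

How wide is the whole spread? The calculation finds a range of 1.5 kcal/mol between the lowest and the highest value of the barrier in electronic energy above the reactant at its lowest located minimum at ωB97M-V/def2-TZVP//B3LYP-D3(BJ)/def2-SVP in the gas phase in the series. Beside it stands a range of 0.7 kcal/mol between the lowest and the highest value of the barrier in electronic energy above the reactant at its lowest located minimum at B3LYP-D3(BJ)/def2-SVP in the gas phase in the series.

Now to the saddle point itself. The bond orders are of Wiberg's kind, in the IAO basis and the charges are IAO charges, at B3LYP-D3(BJ)/def2-SVP. The transition state is early in all twelve members. How long is the forming bond C2-O4 at that point? The optimised structures have a C2-O4 distance of 2.29 Å at the transition state of the 2-furyl member, a C2-O4 distance of 2.30 Å at the transition state of the 3-fluorophenyl member and a C2-O4 distance of 2.31 Å at the transition state of the 4-bromophenyl member.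

What do the two atoms of that bond carry? The calculation places a charge of 0.13 e on C2 at the transition state of the 2-furyl member and a charge of -0.45 e on O4. The acetoxymethyl group goes with a charge of 0.15 e on C2 at the transition state of the acetoxymethyl member and a charge of -0.46 e on O4. The 3-furyl ring goes with a charge of 0.17 e on C2 at the transition state of the 3-furyl member and a charge of -0.47 e on O4. On the benzene side stand a charge of 0.19 e on C2 at the transition state of the 4-bromophenyl member and a charge of -0.47 e on O4.

What remains is the energy of the whole change, from the open chain to the closed ring. Ring closure in the furyl case with the oxygen beside the point of attachment comes with a reaction energy of -41.0 kcal/mol in electronic energy between the separate, relaxed molecules of the two sides at ωB97M-V/def2-TZVP//B3LYP-D3(BJ)/def2-SVP in the gas phase for the 2-furyl member. Among the rings with a fluorine opposite that point stands a reaction energy of -41.3 kcal/mol in electronic energy between the separate, relaxed molecules of the two sides at ωB97M-V/def2-TZVP//B3LYP-D3(BJ)/def2-SVP in the gas phase for the 4-fluorophenyl member. The open chain of the third set comes with a reaction energy of -41.9 kcal/mol in electronic energy between the separate, relaxed molecules of the two sides at ωB97M-V/def2-TZVP//B3LYP-D3(BJ)/def2-SVP in the gas phase for the acetoxymethyl member. Among the rings with a meta substituent stands a reaction energy of -42.9 kcal/mol in electronic energy between the separate, relaxed molecules of the two sides at ωB97M-V/def2-TZVP//B3LYP-D3(BJ)/def2-SVP in the gas phase for the 3-nitrophenyl member.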